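The bonds to be made in `C=C[N:7]=[N+:5]=[N-:2].CC(=O)OCC[C:8]#[CH:9]>>C=C[n:7]1[n:5][n:2][c:8](CCOC(C)=O)[cH:9]1` are N7-C9 and N2-C8, and as drawn none has to be broken. N7 carries the vinyl group of `C=C[N:7]=[N+:5]=[N-:2]` and is joined through N5 to the terminal N2. In `[CH:9]#[C:8]CCOC(C)=O`, C8 bears the chain with the ester group, and C9 carries the hydrogen at the end of the triple bond C9-C8. The product `C=C[n:7]1[cH:9][c:8](CCOC(C)=O)[n:2][n:5]1` is a ring of five atoms that holds N7, N5, N2, C8 and C9, with the ester chain still on C8.

The step drawn here, read from left to right, is a 1,3-dipolar cycloaddition of an azide to an alkyne.

The saddle point of this step and the minima on both sides were optimised at B3LYP-D3(BJ)/def2-SVP, and every other level discussed here is a single point on those geometries. Two questions are open. How high is the barrier at the geometry's own level, and which reaction energy stands beside it? And how far from that barrier does each of the other levels place its own?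

The setting, unless another is named: electronic energy, B3LYP-D3(BJ)/def2-SVP, the gas phase; a barrier is measured from the separated molecules. The optimised structures give a barrier of 14.2 kcal/mol at B3LYP-D3(BJ)/def2-SVP in the gas phase, in electronic energy, above the separated molecules. For the step as a whole there is a -73.3 kcal/mol reaction energy at B3LYP-D3(BJ)/def2-SVP in the gas phase, in electronic energy, between the separate, relaxed molecules of the two sides.

Two of the remaining levels share their functional and differ in basis set, and they are best read as a pair. The pair opens with a barrier of 18.9 kcal/mol at M06-2X/6-31G(d)//B3LYP-D3(BJ)/def2-SVP in the gas phase, in electronic energy, above the separated molecules. The same single point carries a -78.0 kcal/mol reaction energy at M06-2X/6-31G(d)//B3LYP-D3(BJ)/def2-SVP in the gas phase, in electronic energy, between the separate, relaxed molecules of the two sides. From B3LYP-D3(BJ)/def2-SVP to M06-2X/6-31G(d)//B3LYP-D3(BJ)/def2-SVP the barrier, counted from the separated molecules, rises by 4.7 kcal/mol; both barriers are in electronic energy in the gas phase.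

What does the exchange of the basis set alone give? The second member of the pair comes to a barrier of 20.6 kcal/mol at M06-2X/6-311+G(d,p)//B3LYP-D3(BJ)/def2-SVP in the gas phase, in electronic energy, above the separated molecules. Beside it stands a -72.0 kcal/mol reaction energy at M06-2X/6-311+G(d,p)//B3LYP-D3(BJ)/def2-SVP in the gas phase, in electronic energy, between the separate, relaxed molecules of the two sides. From B3LYP-D3(BJ)/def2-SVP to M06-2X/6-311+G(d,p)//B3LYP-D3(BJ)/def2-SVP the barrier, counted from the separated molecules, rises by 6.4 kcal/mol; both barriers are in electronic energy in the gas phase.

A second pair is built in the same way on another functional, and one of its basis sets has already appeared. With that basis set the calculation yields a barrier of 20.7 kcal/mol at ωB97X-D/6-311+G(d,p)//B3LYP-D3(BJ)/def2-SVP in the gas phase, in electronic energy, above the separated molecules. The matching figure for the whole step is a -73.3 kcal/mol reaction energy at ωB97X-D/6-311+G(d,p)//B3LYP-D3(BJ)/def2-SVP in the gas phase, in electronic energy, between the separate, relaxed molecules of the two sides. From B3LYP-D3(BJ)/def2-SVP to ωB97X-D/6-311+G(d,p)//B3LYP-D3(BJ)/def2-SVP the barrier, counted from the separated molecules, rises by 6.5 kcal/mol; both barriers are in electronic energy in the gas phase.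

The other member of this pair uses a basis set that is new to the discussion. Its single point has a barrier of 23.1 kcal/mol at ωB97X-D/def2-TZVP//B3LYP-D3(BJ)/def2-SVP in the gas phase, in electronic energy, above the separated molecules. For the two sides of the reaction it has a -71.3 kcal/mol reaction energy at ωB97X-D/def2-TZVP//B3LYP-D3(BJ)/def2-SVP in the gas phase, in electronic energy, between the separate, relaxed molecules of the two sides. From B3LYP-D3(BJ)/def2-SVP to ωB97X-D/def2-TZVP//B3LYP-D3(BJ)/def2-SVP the barrier, counted from the separated molecules, rises by 8.9 kcal/mol; both barriers are in electronic energy in the gas phase.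

One level remains, with a functional of its own and the basis set just named. What does it give for the same saddle point? Here the single point arrives at a barrier of 20.6 kcal/mol at ωB97M-V/def2-TZVP//B3LYP-D3(BJ)/def2-SVP in the gas phase, in electronic energy, above the separated molecules. The step as a whole then has a -72.9 kcal/mol reaction energy at ωB97M-V/def2-TZVP//B3LYP-D3(BJ)/def2-SVP in the gas phase, in electronic energy, between the separate, relaxed molecules of the two sides. From B3LYP-D3(BJ)/def2-SVP to ωB97M-V/def2-TZVP//B3LYP-D3(BJ)/def2-SVP the barrier, counted from the separated molecules, rises by 6.4 kcal/mol; both barriers are in electronic energy in the gas phase.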